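Question: which bonds change in this reaction, what does each reacting atom bear at the end, and how does its barrier stand among those of its class?

As drawn in `O=[C:1]1[CH:8]=[C:3](Oc2ccccc2)[C@H:2]1F>>O=[C:1]=[CH:8]/[C:3](Oc1ccccc1)=[CH:2]\F`, C3 bears a phenoxy group, its neighbour C2 bears a fluorine and a hydrogen, and C1 bears the carbonyl oxygen. The step drawn here, read from left to right, is an electrocyclic ring opening of a cyclobutenone to a vinylketene.

The reactant has one ring of four carbon atoms, linked in the sequence C1, C8, C3, C2 and back to C1. C1 is the carbonyl carbon, double-bonded to oxygen and singly bonded to its two ring neighbours. C8 carries one hydrogen and is joined to C3 by the ring double bond, so the phenoxy group stands on an alkene carbon, and its oxygen links C3 to an unsubstituted benzene ring. C2 is the one saturated ring carbon. It bears fluorine, hydrogen, C1 and C3, four different neighbours, and the drawing fixes its configuration as a stereocentre.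

Four bonds change, all among these four ring carbons. C1-C2 breaks; this is the single bond between the carbonyl carbon and the fluorine-bearing carbon. C1-C8 rises to a double bond. C3-C2 rises to a double bond. C8-C3 drops to a single bond. The drawing shows no bond forming between atoms that were unbonded, and the phenoxy group and the fluorine stay on their carbons.

The product has no ring apart from the phenyl group. New in it are the ketene unit, in which C1 bears double bonds to oxygen and to C8, and the fluoroalkene end, in which C2 bears fluorine and hydrogen and a double bond to C3. The drawing fixes the geometry of that double bond.

B3LYP-D3(BJ)/def2-SVP for energies, geometries and harmonic frequencies alike, an ideal gas at 298.15 K and 1 atm; in this class one molecule passes through the saddle point, and barriers count from the reactant at its lowest located minimum. The Gibbs free energy of activation is the electronic barrier plus the changes in zero-point energy and thermal enthalpy, plus the entropy term, which is minus the temperature times the change in entropy. This reaction's barrier: 31.9 kcal/mol in electronic energy, 29.9 kcal/mol in free energy; the correction is -2.0 kcal/mol. The entropy term alone comes to -0.2 kcal/mol: a single molecule keeps its translation and nearly all its rotation on the way to the saddle point. 606 reactions of the class are counted: their median correction is -1.8 kcal/mol, and four of five run from -2.4 kcal/mol to -1.3 kcal/mol; here it lies inside that range. For a further reaction of the class: its electronic barrier less 1.8 kcal/mol, margin 0.6 kcal/mol: enough in at least four of five counted reactions. What the median correction gives here, 30.1 kcal/mol, misses the computed 29.9 kcal/mol by 0.2 kcal/mol: inside the margin.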